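`CC(=O)[N-:4][N+:2](C)=[CH2:5].CO[CH:6]=[CH2:8]`

Two new bonds have to be made here: C5-C8 forms between the methylene carbon of `CC(=O)[N-:4][N+:2](C)=[CH2:5]` and the terminal carbon of the alkene `CO[CH:6]=[CH2:8]`, and N4-C6 forms between the acylated nitrogen and the carbon that carries the methoxy group. No bond is broken outright. C5-N2 drops to a single bond, and C8-C6 drops to a single bond as well. N4 and C5 are both attached to N2, and C6 is attached to C8, so the two new bonds close a ring of five atoms in `CO[C@H:6]1[CH2:8][CH2:5][N:2](C)[N:4]1C(C)=O`, a saturated ring with two neighbouring nitrogens. As drawn, N4 starts with a negative formal charge and N2 with a positive one; the product carries neither.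

The saddle point found for this step has the exo shape, and its geometry, like those of the starting molecules and the product, was optimised at B3LYP-D3(BJ)/def2-SVP in the gas phase. Every other level below is a single energy evaluation on those same structures.

As a bench chemist reading such a result, I ask two things. How high is the climb to the saddle point? And how far does the answer depend on the level that is named with it?

A convention comes before any number: unless something else is named, an energy here is an electronic energy at B3LYP-D3(BJ)/def2-SVP in the gas phase, and a barrier is counted from the separated molecules. For the approach of the two molecules the optimisation level yields a barrier in electronic energy above the separated molecules at B3LYP-D3(BJ)/def2-SVP in the gas phase that comes to 5.4 kcal/mol. The ring closure itself comes out with a reaction energy of -49.2 kcal/mol in electronic energy between the separate, relaxed molecules of the two sides at B3LYP-D3(BJ)/def2-SVP in the gas phase.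

Now the other levels, beginning with the one that keeps the basis set of the geometry. There the calculation finds a barrier in electronic energy above the separated molecules at PBE0-D3(BJ)/def2-SVP//B3LYP-D3(BJ)/def2-SVP in the gas phase that comes to 4.7 kcal/mol. As for the shift, in electronic energy in the gas phase, the change from B3LYP-D3(BJ)/def2-SVP to PBE0-D3(BJ)/def2-SVP//B3LYP-D3(BJ)/def2-SVP moves the barrier, counted from the separated molecules, by 0.7 kcal/mol, which counts as about the same. The ring closure has a reaction energy of -58.0 kcal/mol in electronic energy between the separate, relaxed molecules of the two sides at PBE0-D3(BJ)/def2-SVP//B3LYP-D3(BJ)/def2-SVP in the gas phase.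

What do the three levels with the other basis set say? The next single point has a barrier in electronic energy above the separated molecules at M06-2X/def2-TZVP//B3LYP-D3(BJ)/def2-SVP in the gas phase that comes to 12.0 kcal/mol. Against the geometry's own level, in electronic energy in the gas phase, the change from B3LYP-D3(BJ)/def2-SVP to M06-2X/def2-TZVP//B3LYP-D3(BJ)/def2-SVP raises the barrier, counted from the separated molecules, by 6.6 kcal/mol. Its value for the whole step is a reaction energy of -48.9 kcal/mol in electronic energy between the separate, relaxed molecules of the two sides at M06-2X/def2-TZVP//B3LYP-D3(BJ)/def2-SVP in the gas phase.

Then come the two remaining levels. One of them returns a barrier in electronic energy above the separated molecules at ωB97X-D/def2-TZVP//B3LYP-D3(BJ)/def2-SVP in the gas phase that comes to 12.0 kcal/mol. For this one, in electronic energy in the gas phase, the change from B3LYP-D3(BJ)/def2-SVP to ωB97X-D/def2-TZVP//B3LYP-D3(BJ)/def2-SVP raises the barrier, counted from the separated molecules, by 6.6 kcal/mol. The other returns a barrier in electronic energy above the separated molecules at ωB97M-V/def2-TZVP//B3LYP-D3(BJ)/def2-SVP in the gas phase that comes to 11.7 kcal/mol. In electronic energy in the gas phase, the change from B3LYP-D3(BJ)/def2-SVP to ωB97M-V/def2-TZVP//B3LYP-D3(BJ)/def2-SVP raises the barrier, counted from the separated molecules, by 6.2 kcal/mol.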